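Start with the drawing and ask what sits on the reacting atoms: `CN(C)C(=O)[C:4]([CH:1]=[CH2:8])=[CH2:5].FC[CH:7]=[O:9]>>CN(C)C(=O)[C:4]1=[CH:1][CH2:8][C@H:7](CF)[O:9][CH2:5]1`. On the left, C4 carries the dimethylamide group and is bonded to C1 and to the methylene end C5. C1 is bonded to the other methylene end, C8. In the aldehyde, C7 bears the fluoromethyl group and is double-bonded to O9. Which bonds have to change? C8-C7 forms and C5-O9 forms, and that closes a ring of six atoms. C1-C4 rises to a double bond, while C8-C1, C4-C5 and C7-O9 each drops to a single bond. The step drawn here, read from left to right, is a hetero-Diels-Alder reaction of a diene with a heterodienophile. At the transition state the reacting atoms form a ring of six atoms, in an endo arrangement.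

What barrier would you expect from these structures alone? The forecaster reasoned that a carbonyl group would be a poor dienophile in an uncatalysed cycloaddition. It thought the fluoromethyl group would help a little by making the aldehyde carbon more electrophilic. It reasoned that the amide would pull electron density out of the diene and would weaken the main donor-acceptor interaction. So it expected a barrier above that of a plain diene and a plain aldehyde. And the energy of the whole step? The forecaster reasoned that one carbon-carbon pi bond and one carbon-oxygen pi bond would be traded for two single bonds. It expected a downhill step that would release less than an all-carbon case because the carbonyl pi bond would be strong.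

Now you turn to the calculation. The setting, unless another is named: electronic energy, ωB97M-V/def2-TZVP//B3LYP-D3(BJ)/def2-SVP, the gas phase, with a barrier measured from the separated molecules. How high does the saddle point stand? The calculation arrives at a 19.5 kcal/mol barrier in electronic energy above the separated molecules at ωB97M-V/def2-TZVP//B3LYP-D3(BJ)/def2-SVP in the gas phase. The blind forecast of 29.0 kcal/mol for the barrier in electronic energy above the separated molecules at ωB97M-V/def2-TZVP//B3LYP-D3(BJ)/def2-SVP in the gas phase was 9.5 kcal/mol too high.

What happens if you keep the geometries and change the level? The barrier in electronic energy above the separated molecules in the gas phase, always with the saddle point and the minima on both sides as optimised at B3LYP-D3(BJ)/def2-SVP, comes to 11.9 kcal/mol at B3LYP-D3(BJ)/def2-SVP, 17.7 kcal/mol at B3LYP-D3(BJ)/def2-TZVP, 19.3 kcal/mol at ωB97X-D/6-311+G(d,p) and 19.5 kcal/mol at ωB97M-V/def2-TZVP. Now compare with the geometry's own level. Going from B3LYP-D3(BJ)/def2-SVP to B3LYP-D3(BJ)/def2-TZVP//B3LYP-D3(BJ)/def2-SVP, in electronic energy in the gas phase, raises the barrier, counted from the separated molecules, by 5.8 kcal/mol. In the same way, going from B3LYP-D3(BJ)/def2-SVP to ωB97X-D/6-311+G(d,p)//B3LYP-D3(BJ)/def2-SVP, in electronic energy in the gas phase, raises the barrier, counted from the separated molecules, by 7.4 kcal/mol.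

Where does the step lead? The path ends with a reaction energy of -24.3 kcal/mol in electronic energy between the minima at the two ends of the path at ωB97M-V/def2-TZVP//B3LYP-D3(BJ)/def2-SVP in the gas phase. You also find a reaction energy of -22.4 kcal/mol in electronic energy between the minima at the two ends of the path at B3LYP-D3(BJ)/def2-SVP in the gas phase. The two sides show a reaction energy of -31.7 kcal/mol in electronic energy between the separate, relaxed molecules of the two sides at ωB97M-V/def2-TZVP//B3LYP-D3(BJ)/def2-SVP in the gas phase. The blind forecast of -17.0 kcal/mol for the reaction energy in electronic energy between the separate, relaxed molecules of the two sides at ωB97M-V/def2-TZVP//B3LYP-D3(BJ)/def2-SVP in the gas phase was 14.7 kcal/mol too high.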